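I begin with the drawing. `C[CH:5]([CH3:3])[S@@+:8](C)[CH-:2]c1ccc([N+](=O)[O-])cc1` has a positively charged sulfur, S8, with three carbon groups on it. One is a plain methyl group. One is an isopropyl group, joined through C5. The third is C2, which carries the negative charge and the 4-nitrophenyl ring. C3 is a methyl carbon of the isopropyl group, next to C5, and it holds H3. The partner is `C[CH:5]([CH3:3])[S@@+:8](C)[CH-:2]c1cccc(F)c1`. There C2 carries a 3-fluorophenyl ring, and I see no other difference.

Now the whole step as drawn: `C[CH:5]([CH3:3])[S@@+:8](C)[CH-:2]c1ccc([N+](=O)[O-])cc1>>C[CH:5]=[CH2:3].C[S:8][CH2:2]c1ccc([N+](=O)[O-])cc1`. H3-C2 forms. H3-C3 breaks. C5-S8 breaks. C3-C5 rises to a double bond, and propene leaves. S8 stays on C2 and its methyl group, as a thioether.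

I fix the position of the change. It sits directly on C2, an atom that gains a bond. The nitro group stands para on the ring, and the fluorine stands meta.

A blind forecast comes in here. The forecaster reasoned that the para nitro group would take up the charge of C2 directly. It expected a weaker base at C2 in that member. The forecaster expected the meta fluorine to leave the charge fairly localized. The forecaster reasoned that the nitro member would have to give back its stabilization as H3 moved to C2. It expected the 3-fluorophenyl member to have the lower barrier. The forecaster guessed a figure for the gap between the two barriers.

The setting, unless another is named: electronic energy, ωB97M-V/def2-TZVP//B3LYP-D3(BJ)/def2-SVP, the gas phase, with a barrier measured from the reactant at its lowest located minimum. As to the order of the pair, the blind forecast that the 3-fluorophenyl member would have the lower barrier holds: the barrier in electronic energy above the reactant at its lowest located minimum at ωB97M-V/def2-TZVP//B3LYP-D3(BJ)/def2-SVP in the gas phase for the 3-fluorophenyl member, 22.7 kcal/mol, is lower than that for the 4-nitrophenyl member, 24.8 kcal/mol. The blind forecast of 5.0 kcal/mol for the gap by which the 3-fluorophenyl member would lie below the other, both barriers taken in electronic energy above the reactant at its lowest located minimum at ωB97M-V/def2-TZVP//B3LYP-D3(BJ)/def2-SVP in the gas phase, came out 2.9 kcal/mol too large. For the pair as a whole, the barrier in electronic energy above the reactant at its lowest located minimum at ωB97M-V/def2-TZVP//B3LYP-D3(BJ)/def2-SVP in the gas phase of the 4-nitrophenyl member lies 2.1 kcal/mol above that of the 3-fluorophenyl member.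

Now I go to the transition states. Bond orders are Wiberg bond orders in the IAO basis, at B3LYP-D3(BJ)/def2-SVP.

The group stands on C2. H3-C2 is my opening question, and H3-C3 goes with it. At the transition state of the 4-nitrophenyl member, H3-C3 and H3-C2 are about equally far along, and at the transition state of the 3-fluorophenyl member, H3-C3 and H3-C2 are about equally far along.

Then I take C5-S8, in the nitro member. At the transition state of the 4-nitrophenyl member, C5-S8 is further along than H3-C2, and at the transition state of the 4-nitrophenyl member, C5-S8 is further along than H3-C3.

I do the same for the fluoro member. At the transition state of the 3-fluorophenyl member, C5-S8 is further along than H3-C2, and at the transition state of the 3-fluorophenyl member, H3-C3 is less advanced than C5-S8.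

I set the two side by side. The two members are about the same in the mean share of their change in bond order that the three forming and breaking bonds have made, the share of its change in bond order that H3-C2 has made, the share of its change in bond order that H3-C3 has made, the share of its change in bond order that C5-S8 has made and the synchronicity, all at the transition state.

I follow the step to its products. The reaction energy in electronic energy between the separate, relaxed molecules of the two sides at ωB97M-V/def2-TZVP//B3LYP-D3(BJ)/def2-SVP in the gas phase for the 3-fluorophenyl member, -20.8 kcal/mol, is lower than that for the 4-nitrophenyl member, -17.0 kcal/mol.

One check remains, at the level of the geometries. The barrier in electronic energy above the reactant at its lowest located minimum at B3LYP-D3(BJ)/def2-SVP in the gas phase for the 3-fluorophenyl member, 12.4 kcal/mol, is lower than that for the 4-nitrophenyl member, 14.6 kcal/mol.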